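Drawn in full, the step reads `c1cccc(N([C@H](C2CCCCC2)c2ccc3cccnc3c2O)[C:9]([O:3][C:7](C)([CH3:6])C)=[O:5])c1>>[CH2:6]=[C:7](C)C.Oc1c2ncccc2ccc1[C@H](N([C:9]([OH:5])=[O:3])c1ccccc1)C1CCCCC1`. In the reactant, O3 links the carbonyl carbon C9 to C7, the central carbon of a tert-butyl group; C6 is one of the three methyl carbons on C7, and H6 is one of the hydrogens on C6. C9 bears O5 as its carbonyl oxygen and, as third neighbour, a nitrogen that carries a phenyl group and a stereogenic carbon. That carbon holds a cyclohexyl group and a quinoline ring with a hydroxyl group. All the named atoms lie in the tert-butyl group and in C9 with its two oxygens.

In kind, the step is a loss of isobutene from a tert-butyl carbamate.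

Bond orders are Wiberg's, by GFN2-xTB.

Setting the two sides of the drawing next to each other, O5-H6 forms, while C7-O3 and C6-H6 break: one bond forms and two break. H6 is bonded to C6 in the reactant and to O5 in the product. C7-C6 turns into a double bond, O3-C9 becomes double, and C9-O5 falls to a single bond, so the two oxygens on C9 exchange their roles.

The drawings leave several questions open. How long are these three bonds at the saddle point? How much bond order do they carry there? What has become of the bonds around C9 and of C7-C6?

For the two breaking bonds the computation finds C7-O3 at 1.46 Å in the path's first minimum and C6-H6 at 1.09 Å at the reactant end of the path, and for the forming bond O5-H6 at 0.98 Å in the path's last minimum. The saddle point shows 1.36 Å for O5-H6 and 2.10 Å for C7-O3 and 1.27 Å for C6-H6. The same three bonds carry a C7-O3 bond order of 0.26, a C6-H6 bond order of 0.53 and an O5-H6 bond order of 0.30. The carbonyl carbon C9 shows a C9-O5 bond order of 1.34 and an O3-C9 bond order of 1.38, and at C7 the calculation gives a C7-C6 bond order of 1.35.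

Two questions remain: how high is this structure in energy, and where does the step end? Energies are gas-phase electronic energy, measured from the minimum at the start of the path. The energies and structures stem from the neural network potential OrbMol v2. The potential was built to copy ωB97M-V/def2-TZVPD. A small network taught on like steps at the potential's target DFT level corrected each electronic energy. The computation finds a 42.1 kcal/mol barrier. For the step as a whole, the computed figure is an energy of reaction of 9.5 kcal/mol, from the first minimum to the last, with the products together as one complex. The barrier rests on one initial conformer. Electronic energies hold no zero-point energy, and a hydrogen moves in this step.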